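`N[C:2](N)=[NH:5].C=[CH:3]C`

A ring of four atoms at the saddle point, C2, N5, H3 and C3, carries the bond changes of the reaction `N[C:2](N)=[NH:5].C=[CH:3]C>>C=[C:3](C)[C:2](N)(N)[NH2:5]`. A carbon-carbon bond forms, a hydrogen-nitrogen bond forms, a carbon-hydrogen bond breaks and a carbon-nitrogen double bond becomes a single bond: this step and the other members of its class, steps that start from two molecules, taken from a public data set and computed anew, share this pattern of bonds. The class takes in which changing bonds share an atom and leaves out all else in a structure; in size the members go up to 10 non-hydrogen atoms. One reactant is guanidine, `[NH:5]=[C:2](N)N`. Its central carbon, C2, bears two amino groups and is joined by a double bond to N5, an imine nitrogen that carries one hydrogen. The other reactant is propene, `C=[CH:3]C`. Its central carbon, C3, bears a methyl group, a methylene end joined by a double bond, and the hydrogen H3. The methyl group and H3 stand on the same carbon, so the bond that breaks lies at the inner alkene carbon and away from the methylene end. Each reactant brings two adjacent reacting atoms: C2 and N5 in guanidine, C3 and H3 in propene. The step joins the two central carbons: C3-C2 forms where C3-H3 breaks, H3-N5 forms at the imine nitrogen, and C2-N5 drops to a single bond. In the product, `C=[C:3](C)[C:2](N)(N)[NH2:5]`, C2 carries four single bonds, three of them to nitrogen and one to C3; N5 is an amino nitrogen with two hydrogens; and C3 bears C2 in the place of H3. B3LYP-D3(BJ)/def2-SVP for energies, geometries and harmonic frequencies alike, ideal gases at 298.15 K and 1 atm each; in this class two molecules meet at the saddle point, and barriers count from the separated molecules. The Gibbs free energy of activation is the electronic barrier plus the changes in zero-point energy and thermal enthalpy, plus the entropy term, which is minus the temperature times the change in entropy. +9.6 kcal/mol: that is the correction of this step, whose barrier is 60.6 kcal/mol in electronic energy and 70.2 kcal/mol in free energy. By itself the entropy term is +10.8 kcal/mol: two molecules that moved freely are one unit at the saddle point, and that motion is now vibration. Over 75 counted steps of the class: a median correction of +9.0 kcal/mol, +7.4 kcal/mol to +11.2 kcal/mol for four in five; this step's correction lies inside that range. The rule to carry over: electronic barrier plus 9.0 kcal/mol gives the barrier in free energy, within 2.2 kcal/mol for at least four in five counted steps. Checked on this step itself: 69.6 kcal/mol from the rule, 70.2 kcal/mol from the calculation, a distance of 0.6 kcal/mol, inside the margin.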